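Two molecules stand on the left of the reaction as drawn; in the ring ketone, one reacting carbon carries the carbonyl oxygen and its neighbour carries a hydroxyl and a methyl group: `C[C:6]1(O)CC(N)[C:9]1=O.[CH4:7]>>C[CH:6](O)CC(N)[C:9](=O)[CH3:7]`. The bonds that change in this step: a carbon-carbon bond forms, a carbon-hydrogen bond forms, a carbon-carbon bond breaks and a carbon-hydrogen bond breaks; the members of its class, steps that start from two molecules, drawn from a public data set and recomputed here, share this pattern. The sorting looks at the changing bonds and at which of them share an atom, at nothing beyond in the molecules; the members hold up to 10 non-hydrogen atoms. The ketone `C[C:6]1(O)CC(N)[C:9]1=O` is a cyclobutanone. Its four-membered ring runs through C6, a methylene carbon, a carbon bearing the amino group, and the carbonyl carbon C9, which is bonded to C6. C6 is a tertiary carbon: it bears the hydroxyl group and a methyl group, and its ring bond to C9 joins this carbinol carbon directly to the carbonyl carbon. C9 bears the carbonyl oxygen and has the amino-bearing ring carbon as its other ring neighbour. The partner `[CH4:7]` is methane; C7 is its carbon and H7 one of its four hydrogens. In the step, C6-C9 breaks, which opens the ring, and C7-H7 breaks. C7-C9 forms and C6-H7 forms. At the saddle point the reacting atoms C6, C9, C7 and H7 form a ring of four atoms. The product `[CH3:7][C:9](=O)C(N)C[CH:6](C)O` is an open chain: C9 now bears C7 as a new methyl group, making a methyl ketone, and C6 bears the former H7, making a secondary alcohol. One level throughout, B3LYP-D3(BJ)/def2-SVP, geometries and harmonic frequencies included; 298.15 K, ideal gases at 1 atm each; in this class two molecules meet at the saddle point; each barrier is taken from the separated molecules. A free energy of activation holds more than the electronic barrier: the changes in zero-point energy and thermal enthalpy, and the entropy change times minus the temperature. This step's barrier goes from 70.2 kcal/mol in electronic energy to 79.0 kcal/mol in free energy: by +8.8 kcal/mol. Taken alone the entropy term amounts to +10.4 kcal/mol; joining two freely moving molecules into one unit at the saddle point trades translation and rotation for vibration. 85 steps counted for the class: a median correction of +9.8 kcal/mol, four in five between +8.4 kcal/mol and +11.1 kcal/mol; this step's correction lies inside that range. An estimate for a further step of the class: its electronic barrier and 9.8 kcal/mol on top, give or take 1.4 kcal/mol; at least four counted steps in five bear that out. The rule's answer for this step is 80.0 kcal/mol, the calculated barrier 79.0 kcal/mol; they part by 1.0 kcal/mol: inside the margin.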